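Let me read the drawing. The step as drawn: `O=CC[C:8](CC=O)=[O+:2][O-:9].CCCC[OH:6]>>CCCC[O:6][C:8](CC=O)(CC=O)[O:2][OH:9]`. In the left partner, C8 carries two identical arms. Each arm is a methylene with an aldehyde group at its end. C8 is also double-bonded to O2. O2 bears the formal plus charge. O9 is bonded to O2 and bears the formal minus charge. So the reacting end is a chain of three atoms: C8, O2, O9. The right partner is `CCCC[OH:6]`. I see a straight butyl chain on O6, and O6 holds H6. O6 is the only oxygen in that partner.

The step drawn here, read from left to right, is an addition of the O-H bond of a single water or alcohol molecule across a carbonyl oxide, computed in the gas phase.

Now the changes, read off the two sides. C8-O6 forms. O9-H6 forms. O6-H6 breaks. C8-O2 drops to a single bond. H6 starts on O6 and ends on O9. O2 stays bonded to O9 on both sides. The product `CCCC[O:6][C:8](CC=O)(CC=O)[O:2][OH:9]` has C8 carrying O6, O2 and both arms, and O9 ends in H6. C8 has three neighbours on the left and four on the right. The product as drawn has no formal charges. Both arms are drawn alike on the two sides.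

I have two things to find out along the path. Now I fix how I count. The setting, unless another is named: electronic energy, B3LYP-D3(BJ)/def2-SVP, the gas phase, with a barrier measured from the complex of the two partners. Charges are IAO charges and bond orders are Wiberg bond orders in the IAO basis.

I follow the path from the reactant end. I take C8-O6, O9-H6 and O6-H6 as the three bonds to watch. Once 25% of the stretch of the path in which the bonds change lies behind, the electronic energy at B3LYP-D3(BJ)/def2-SVP in the gas phase has come to 8.3 kcal/mol above the complex of the two partners; C8-O6 measures 2.08 Å (bond order 0.25), O9-H6 measures 1.56 Å (0.21), O6-H6 measures 1.03 Å (0.67).

Where does the transition state lie? The transition state lies at 35% of the stretch of the path in which the bonds change. The climb to it comes out as an 8.7 kcal/mol barrier above the complex of the two partners, in electronic energy at B3LYP-D3(BJ)/def2-SVP in the gas phase. Beside it stands a 7.7 kcal/mol barrier above the complex of the two partners, in electronic energy at ωB97M-V/def2-TZVP//B3LYP-D3(BJ)/def2-SVP in the gas phase.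

How far have the bond changes come there? Judged by how far the bond changes have come at the transition state, 28% on average (under 40% early, over 60% late), the transition state is early; the per cent of the stretch says where it lies on the way, which is another measure.

Do O9-H6 and O6-H6 change together or one after the other? Along the path O9-H6 and O6-H6 change together. O9-H6 and O6-H6 are about equally far along at the transition state.

And C8-O6: at what point of the stretch is it half changed? C8-O6 is half changed at 44% of the stretch of the path in which the bonds change. The path runs in one stage.

I go on to H6 and its two oxygens, O6 and O9. Once 74% of the stretch of the path in which the bonds change lies behind, the electronic energy at B3LYP-D3(BJ)/def2-SVP in the gas phase has come to 12.3 kcal/mol below the complex of the two partners; C8-O6 measures 1.64 Å (bond order 0.79), O9-H6 measures 0.99 Å (0.75), O6-H6 measures 1.67 Å (0.12). The path goes on beyond the point at 74% of that stretch: the energy there is still 14.4 kcal/mol above the minimum at the product end of the path. For the whole step I have a reaction energy that comes to -26.7 kcal/mol between the minima at the two ends of the path, in electronic energy at B3LYP-D3(BJ)/def2-SVP in the gas phase.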